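The bonds to be made in `CC(=O)[N-:2][N+:1](C)=[CH2:5].COC[CH:6]=[CH2:8]>>COC[C@@H:6]1[CH2:5][N:1](C)[N:2](C(C)=O)[CH2:8]1` are C5-C6 and N2-C8, and the bonds whose order goes down are C5-N1 and C6-C8. Two bonds form and nothing is severed outright: C5-N1 drops to a single bond, and C6-C8 drops to a single bond. One partner is `CC(=O)[N-:2][N+:1](C)=[CH2:5]`, a chain of C5, N1 and N2 with a formal positive charge on N1 and a formal negative charge on N2. The other partner is `COC[CH:6]=[CH2:8]`, whose double bond joins C6 and C8. The product `COC[C@@H]1CN(C)N(C(C)=O)C1` is a neutral five-membered ring with two adjacent nitrogen atoms.

As drawn, from left to right, this step is a 1,3-dipolar cycloaddition of an azomethine imine to an alkene.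

Read atom by atom, the step joins the two ends of the chain to the two ends of the double bond. C5 is a methylene carbon, drawn with two hydrogens and double-bonded to N1 on the left. N1, the middle atom of the chain, bears a methyl group. N2 bears an acetyl group, and so this reacting nitrogen stands directly on a carbonyl carbon. On the alkene, C8 is a terminal methylene carbon with two hydrogens, while C6 carries one hydrogen and a methoxymethyl group. The pairing as drawn links C6, the substituted alkene carbon, to the methylene carbon C5, and links C8, the unsubstituted alkene end, to the acetyl-bearing N2.

In the drawn product, C6 stands between C5 and C8, C5 between C6 and N1, and C8 between C6 and N2. The methyl group remains on N1, the acetyl group on N2 and the methoxymethyl group on C6, which is drawn as a stereocentre of one configuration. The formal charges on N1 and N2 are gone on the right. The transition state of this step has the endo shape.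

The drawn structures state the connectivity at the two ends of the path and give no position along it. The calculation followed the path from the saddle point down to both ends. Where along that path does the saddle point of this step stand, and where does that place it among its class?

How far a bond has come means the share that it has made of its change in Wiberg bond order between the path's two ends; energies are electronic, at B3LYP-D3(BJ)/def2-SVP, in the gas phase, counted from the complex of the two partners. The step has a barrier of 8.1 kcal/mol and a reaction energy of -39.6 kcal/mol. At the saddle point C5-C6 measures 2.23 Å (bond order 0.34) and N2-C8 measures 2.24 Å (bond order 0.30). There the two forming bonds have come 32% of their way on the mean; in its class, 120 steps computed alike, the median is 31% and eight of ten lie between 27% and 34%: this step lies inside that span. Of these steps the half with a reaction energy of -37.5 kcal/mol or under has its saddle points at a median of 31%, the other half at 32%: in this class the two halves do not part clearly; this step is of the more downhill half. Taken class by class, 87 classes computed alike: the classes' saddle points lie at a median of 27% in the third with the most downhill median reaction energies (-107.9 kcal/mol to -31.5 kcal/mol), 39% in the middle third, 51% in the third at the uphill end (-9.5 kcal/mol to +39.7 kcal/mol); this step's class, at -37.5 kcal/mol, belongs to the first third; for related steps textbooks know this direction, the more downhill the earlier the saddle point, as the Hammond postulate.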